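Notes to self, starting from the drawing: `C[C:4](=[CH2:1])[CH-:5][N+:3](C(F)F)=[CH2:9]>>C[C:4]1=[CH:5][N:3](C(F)F)[CH2:9][CH2:1]1`. C1 and C9 are both methylene ends, C1 double-bonded to C4 and C9 double-bonded to N3. C4, next to C1, carries a methyl group. N3, next to C9, carries the difluoromethyl group and the formal positive charge. C5 links C4 to N3 and holds one hydrogen and the formal negative charge.

The step drawn here, read from left to right, is a 1,5-electrocyclisation of a C-vinyl azomethine ylide.

One bond forms, C9-C1, and the drawn product holds a five-membered ring. No drawn bond disappears: N3-C9 drops to a single bond, C4-C1 drops to a single bond, and C5-C4 rises to a double bond. The product is neutral, with both formal charges gone.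

So the open questions are these. How far apart are C9 and C1 at the transition state? How far has the new bond come there, and where do the three shifting bonds stand? What charge do the two methylene ends hold? How high is the barrier, and where does the step end?

Distance comes straight from the optimised structure, which has C9-C1 at 2.56 Å at the transition state, on the way to C9-C1 at 1.54 Å at the product end of the path. For the bonding, note that charges are IAO charges and bond orders are Wiberg bond orders in the IAO basis, at B3LYP-D3(BJ)/def2-SVP. The new bond appears as C9-C1 with a bond order of 0.42 at the transition state. C9-C1 has covered 29% of the way to its product bond order. The three shifting bonds stand at N3-C9 with a bond order of 1.27, C4-C1 with a bond order of 1.46 and C5-C4 with a bond order of 1.44. The saddle point is early, and the path has a single stage.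

Now the charges on the two ends of the new bond. One end carries -0.32 e on C9 at the reactant end of the path and -0.27 e on C9 at the transition state. The other end carries -0.36 e on C1 at the reactant end of the path and -0.34 e on C1 at the transition state.

On to the energy. Convention for these notes: energies are given in electronic energy at M06-2X/def2-TZVP//B3LYP-D3(BJ)/def2-SVP in the gas phase, unless something else is named, and a barrier is counted from the minimum at the reactant end of the path. The calculation gives an 8.3 kcal/mol barrier in electronic energy above the minimum at the reactant end of the path at M06-2X/def2-TZVP//B3LYP-D3(BJ)/def2-SVP in the gas phase. What does a continuum of acetonitrile do to the climb? Going from the gas phase to the SMD (solvation model based on density) continuum model of acetonitrile at B3LYP-D3(BJ)/def2-SVP, in electronic energy, moves the barrier, counted from the minimum at the reactant end of the path, by 0.8 kcal/mol, which counts as about the same. The step closes with a -51.9 kcal/mol reaction energy in electronic energy between the minima at the two ends of the path at M06-2X/def2-TZVP//B3LYP-D3(BJ)/def2-SVP in the gas phase.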